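Question: what is the barrier of the step `FC(F)(F)/[C:8](=[CH:9]\CCC[CH:3]=[CH2:5])[CH:6]=[CH2:1]>>FC(F)(F)[C:8]1=[CH:6][CH2:1][CH2:5][C@@H:3]2CCC[C@H:9]21`, and what does that one word cover once the kind of energy and the level of theory are varied?

C8 carries the trifluoromethyl group and sits between C9 and C6. C9 carries a chain of three methylene groups, and that chain ends at C3, which bears the methylene end C5. C6 bears the other methylene end, C1. The bonds C9-C3 and C1-C5 form in this step, C8-C6 rises to a double bond, and C9-C8, C6-C1 and C3-C5 drop to single bonds. The product holds a six-membered ring fused to a five-membered ring.

As drawn, from left to right, this step is an intramolecular Diels-Alder reaction.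

The forecaster reasoned that the trifluoromethyl group would make the diene a poorer donor toward the unactivated alkene. It reasoned that the electronic match should be weak and that the barrier should come mostly from bending two pi systems into the cyclic transition state. The forecaster assumed that the short tether would help entropy but that flattening the diene would cost energy. The forecaster judged a trans transition state to be costlier than the cis alternative. For the reaction energy, the forecaster reasoned that pi bonds would be traded for sigma bonds and that the step should be strongly downhill. It expected the bicyclic frame and the lost conjugation to take back a slight part of that.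

Unless the sentence names something else, read every energy as electronic energy at ωB97M-V/def2-TZVP on geometries from B3LYP-D3(BJ)/def2-SVP in the gas phase and every barrier as measured from the reactant at its lowest located minimum.

At the saddle point the ring fusion is trans, and the calculation finds a barrier that comes to 23.2 kcal/mol above the reactant at its lowest located minimum, in electronic energy at ωB97M-V/def2-TZVP//B3LYP-D3(BJ)/def2-SVP in the gas phase. On the height of the climb, the blind forecast of 31.0 kcal/mol for the barrier in electronic energy above the reactant at its lowest located minimum at ωB97M-V/def2-TZVP//B3LYP-D3(BJ)/def2-SVP in the gas phase was 7.8 kcal/mol too high.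

Now the other kinds of energy, taken in turn. Zero-point energy brings a barrier that comes to 23.8 kcal/mol above the reactant at its lowest located minimum, in electronic energy with zero-point energy at ωB97M-V/def2-TZVP//B3LYP-D3(BJ)/def2-SVP in the gas phase.

The enthalpy of activation is the difference in enthalpy between the saddle point and the reactant, the energy term of the climb with the entropy term left out.

For this quantity the calculation has a barrier that comes to 22.6 kcal/mol above the reactant at its lowest located minimum, in enthalpy at ωB97M-V/def2-TZVP//B3LYP-D3(BJ)/def2-SVP in the gas phase. Free energy then appears as a barrier that comes to 26.4 kcal/mol above the reactant at its lowest located minimum, in free energy (harmonic, 1 atm) at ωB97M-V/def2-TZVP//B3LYP-D3(BJ)/def2-SVP in the gas phase. The molar standard state goes with a barrier that comes to 26.4 kcal/mol above the reactant at its lowest located minimum, in free energy (harmonic, 1 M) at ωB97M-V/def2-TZVP//B3LYP-D3(BJ)/def2-SVP in the gas phase. A separate treatment of the low modes yields a barrier that comes to 25.6 kcal/mol above the reactant at its lowest located minimum, in free energy (low modes after Grimme, 1 atm) at ωB97M-V/def2-TZVP//B3LYP-D3(BJ)/def2-SVP in the gas phase. Its molar counterpart is a barrier that comes to 25.6 kcal/mol above the reactant at its lowest located minimum, in free energy (low modes after Grimme, 1 M) at ωB97M-V/def2-TZVP//B3LYP-D3(BJ)/def2-SVP in the gas phase.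

The level of theory is the second thing to vary, on unchanged geometries. On the geometries optimised at B3LYP-D3(BJ)/def2-SVP, the saddle point's and those of the minima on both sides, the barrier in electronic energy above the reactant at its lowest located minimum in the gas phase comes to 18.6 kcal/mol at B3LYP-D3(BJ)/def2-SVP, 21.0 kcal/mol at B3LYP-D3(BJ)/def2-TZVP, 16.1 kcal/mol at PBE0-D3(BJ)/def2-SVP, 23.5 kcal/mol at ωB97X-D/6-311+G(d,p) and 23.2 kcal/mol at ωB97M-V/def2-TZVP. Taken against the geometry's own level, going from B3LYP-D3(BJ)/def2-SVP to B3LYP-D3(BJ)/def2-TZVP//B3LYP-D3(BJ)/def2-SVP, in electronic energy in the gas phase, raises the barrier, counted from the reactant at its lowest located minimum, by 2.4 kcal/mol. A change of functional on the same basis set means that going from B3LYP-D3(BJ)/def2-SVP to PBE0-D3(BJ)/def2-SVP//B3LYP-D3(BJ)/def2-SVP, in electronic energy in the gas phase, lowers the barrier, counted from the reactant at its lowest located minimum, by 2.5 kcal/mol. In the third comparison, going from B3LYP-D3(BJ)/def2-SVP to ωB97X-D/6-311+G(d,p)//B3LYP-D3(BJ)/def2-SVP, in electronic energy in the gas phase, raises the barrier, counted from the reactant at its lowest located minimum, by 4.9 kcal/mol.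

The step ends in the product. The path has a -42.9 kcal/mol reaction energy between the minima at the two ends of the path, in electronic energy at ωB97M-V/def2-TZVP//B3LYP-D3(BJ)/def2-SVP in the gas phase. The geometry's own level has a -39.7 kcal/mol reaction energy between the minima at the two ends of the path, in electronic energy at B3LYP-D3(BJ)/def2-SVP in the gas phase. The calculation also holds a -41.7 kcal/mol reaction energy between the reactant and the product, each at its lowest located minimum, in electronic energy at ωB97M-V/def2-TZVP//B3LYP-D3(BJ)/def2-SVP in the gas phase. The blind forecast of -40.0 kcal/mol for the reaction energy in electronic energy between the reactant and the product, each at its lowest located minimum at ωB97M-V/def2-TZVP//B3LYP-D3(BJ)/def2-SVP in the gas phase was 1.7 kcal/mol too high, which counts as a hit.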